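Question: follow the reaction `C[N-:8][N+:2]#[C:3]C(F)(F)F.CC(C)/[CH:5]=[CH:9]/C>>CC(C)[C@@H:5]1[C:3](C(F)(F)F)=[N:2][N:8](C)[C@H:9]1C` along its path from the reactant end to the product end, and state where its transition state lies and how the new bonds change.

Begin with the structures as drawn. In the first reactant a methyl group sits on N8, which carries the formal negative charge. N8 is bonded to N2, which carries the formal positive charge, and N2 is joined by a triple bond to C3, which bears the trifluoromethyl group. In the second reactant C5 and C9 share a double bond; C5 bears an isopropyl group and one hydrogen, C9 a methyl group and one hydrogen. In the product C3 is bonded to C5 and N8 to C9, so C5, C3, N2, N8 and C9 make up a ring of five atoms. The formal charges are gone from the drawing.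

The step drawn here, read from left to right, is a 1,3-dipolar cycloaddition of a nitrile imine to an alkene.

Two bonds form, C3-C5 and N8-C9. C5-C9 drops to a single bond. C3-N2 is drawn triple on the left of the arrow and double on the right. Two matters remain open: the place of the transition state on the path, and the order in which the two new bonds change.

Energies are given in electronic energy at B3LYP-D3(BJ)/def2-SVP in the gas phase and a barrier is counted from the complex of the two partners, unless something else is named. By bond order is meant the Wiberg bond order in the IAO basis, by charge the IAO charge.

Where does the transition state lie? The transition state comes at 25% of the stretch of the path in which the bonds change. The atoms to look at there are C3 and C5, and N8 and C9. 25% into the stretch of the path in which the bonds change, the electronic energy at B3LYP-D3(BJ)/def2-SVP in the gas phase stands at 8.2 kcal/mol above the complex of the two partners; C3-C5 is 2.24 Å long (bond order 0.26), N8-C9 is 2.64 Å long (0.15).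

How high is the barrier? The calculation gives an 8.2 kcal/mol barrier in electronic energy above the complex of the two partners at B3LYP-D3(BJ)/def2-SVP in the gas phase. Beside it stands an 11.0 kcal/mol barrier in electronic energy above the complex of the two partners at ωB97M-V/def2-TZVP//B3LYP-D3(BJ)/def2-SVP in the gas phase.

Is this transition state early or late? Early or late is judged here by the bond orders: on average the two forming bonds have come 21% of their way at the transition state (early under 40%, late over 60%), which makes it early; the place on the way, in per cent of the stretch, is a second measure.

Do C3-C5 and N8-C9 change together, or one after the other? Along the path N8-C9 lags behind C3-C5. In the computed path, C3-C5 is half changed at 38% of the stretch of the path in which the bonds change, and N8-C9 is half changed at 58% of that stretch. The path runs in one stage.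

Now turn again to the distances C3-C5 and N8-C9. 99% into the stretch of the path in which the bonds change, the electronic energy at B3LYP-D3(BJ)/def2-SVP in the gas phase stands at 42.7 kcal/mol below the complex of the two partners; C3-C5 is 1.53 Å long (bond order 0.97), N8-C9 is 1.65 Å long (0.87). From the point at 99% of that stretch the energy has 21.7 kcal/mol yet to fall to the minimum at the product end of the path. The path as drawn carries a -64.4 kcal/mol reaction energy in electronic energy between the minima at the two ends of the path at B3LYP-D3(BJ)/def2-SVP in the gas phase.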